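The forecaster thought first of a single molecule that should fall apart into three. The reactant is `CCCNC(=O)CC`, with labels `CCC[NH:8][C:2](=O)[CH2:4][CH3:6]`, and the products are `CCC[N:8]=[C:2]=O`, `[CH2:6]=[CH2:4]` and `[H][H]`. As drawn, N8 bears H8 and is bonded to the carbonyl carbon C2. C2 is bonded to the methylene carbon C4, C4 to the methyl carbon C6, and H6 is one of the hydrogens on C6. Between reactant and products C6-H6 breaks, C4-C2 breaks, N8-H8 breaks and H8-H6 forms. In the drawn structures C4-C6 rises to a double bond, and N8-C2 rises to a double bond as well. The six reacting atoms H8, N8, C2, C4, C6 and H6 form a ring at the transition state.

The forecaster reasoned that three strong single bonds would have to be loosened within one cyclic step. It reasoned that the new molecule of hydrogen would have to be made from two hydrogens on different elements, one expected to be hydride-like on the methyl carbon and one expected to be proton-like on nitrogen. Such an arrangement should be costly, so the forecaster expected a barrier above those usual for pericyclic steps. The amide nitrogen and the ethyl group were thought to help, but the forecaster judged that neither could bring the barrier down by any useful amount. On the geometry, the forecaster pictured C6-H6 as the weakest and most ionic link, which should therefore be stretched beyond an ordinary bond of carbon to hydrogen. N8-H8 was expected to be stretched less, since the forecaster assumed that nitrogen would keep its hydrogen until the two hydrogens had almost joined. With this amount of bond breaking done, the forecaster concluded that the transition state would be late.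

The geometry of the saddle point comes next. The calculation gives H8-H6 at 0.89 Å and C6-H6 at 1.66 Å and C4-C2 at 2.20 Å and N8-H8 at 1.42 Å at the transition state. A word on the electronic quantities belongs here: the charges are IAO charges and the bond orders are of Wiberg's kind, in the IAO basis, at B3LYP-D3(BJ)/def2-SVP on the data set's geometries. For the four bonds of the ring that form or break, the calculation gives an H8-H6 bond order of 0.55 at the transition state, a C6-H6 bond order of 0.28 and a C4-C2 bond order of 0.31, and beside them an N8-H8 bond order of 0.33. For the two remaining bonds of the ring the calculation gives a C4-C6 bond order of 1.57 and an N8-C2 bond order of 1.70. On how far the bonds to hydrogen have changed: C6-H6 has made 71% of its change in bond order, and N8-H8 has made 63% of its change in bond order. For the bond between the two hydrogens, H8-H6 has made 55% of its change in bond order. For the carbon-carbon bond that breaks, C4-C2 has made 67% of its change in bond order. Over the whole ring, the four forming and breaking bonds have made 64% of their change in bond order on average. The charges on the two hydrogens come next. The calculation gives -0.07 e on H6 and 0.12 e on H8.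

The energies need a convention: unless something else is named, an energy here is an electronic energy at B3LYP-D3/TZVP in the gas phase, and a barrier is counted from the reactant as the data set optimised it on its own. The RGD1 data set reports no path followed from this saddle point at a DFT level; it assigned the saddle point to this reaction with a trained classifier; the energies, at B3LYP-D3/TZVP, are the set's own, and the bond orders and charges are ours, at B3LYP-D3(BJ)/def2-SVP on the set's geometries. For the fragmentation the calculation gives a barrier in electronic energy at B3LYP-D3/TZVP in the gas phase (above the reactant as the data set optimised it on its own) that comes to 95.5 kcal/mol. The three products stand against the amide with a reaction energy in electronic energy at B3LYP-D3/TZVP in the gas phase (between the molecules of the two sides, each as the data set optimised it on its own) that comes to 53.0 kcal/mol. For the back reaction the calculation gives a reverse barrier in electronic energy at B3LYP-D3/TZVP in the gas phase (above the separate products, each as the data set optimised it on its own) that comes to 42.5 kcal/mol.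

The verdicts are taken item by item. On the barrier: the blind forecast of 88.0 kcal/mol for the barrier in electronic energy at B3LYP-D3/TZVP in the gas phase (above the reactant as the data set optimised it on its own) was 7.5 kcal/mol too low. On the bond from the methyl carbon to its hydrogen: the blind forecast of 1.55 Å for C6-H6 at the transition state was 0.11 Å too short, which counts as a hit. On the bond from nitrogen to its hydrogen: the forecast of 1.35 Å for N8-H8 was 0.07 Å too short, which counts as a hit. On the position of the saddle point: the blind forecast that the transition state would be late holds: the saddle point is late.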